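I start from the drawing, `N[N:2]1[NH:9][CH:6]2[O:4][CH:1]12`. N2 carries an amino group outside the rings. N2 is also bonded to N9 and to C1. N9 bears one hydrogen and is bonded to C6. C6 and C1 are bonded to each other, and O4 bridges them. So I have a three-membered ring of C1, C6 and O4, sharing the bond between C1 and C6 with a four-membered ring of N2, N9, C6 and C1.

Now the product, `[NH2+]=[N:2][NH:9]/[CH:6]=[CH:1]/[O-:4]`. It is an open chain. The outer nitrogen is drawn with a positive charge and a double bond to N2. O4 is drawn with a negative charge and stays on C1 alone. C6 and C1 are drawn with a double bond between them.

Which bonds must go? N2-C1 breaks, and this opens the four-membered ring. C6-O4 breaks, and this opens the three-membered ring. Both happen in the same step. No new bond is drawn between atoms that were apart. I commit to that reading of `N[N:2]1[NH:9][CH:6]2[O:4][CH:1]12>>[NH2+]=[N:2][NH:9]/[CH:6]=[CH:1]/[O-:4]`.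

At the saddle point the reacting atoms form a ring of five atoms: N2, N9, C6, O4 and C1.

How high is the climb to that point? What is the reaction energy? How does each answer depend on the level chosen? I need a convention before any energy: the level is B3LYP-D3(BJ)/def2-SVP in the gas phase and the energies are given in electronic energy, unless something else is named; a barrier is counted from the minimum at the reactant end of the path.

For the climb I get a barrier of 15.8 kcal/mol in electronic energy above the minimum at the reactant end of the path at B3LYP-D3(BJ)/def2-SVP in the gas phase. Across the step there is a reaction energy in electronic energy between the minima at the two ends of the path at B3LYP-D3(BJ)/def2-SVP in the gas phase that comes to -32.4 kcal/mol.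

I go on to the closest relative by name. A single point there has a barrier of 16.1 kcal/mol in electronic energy above the minimum at the reactant end of the path at B3LYP/def2-SVP//B3LYP-D3(BJ)/def2-SVP in the gas phase. With it comes a reaction energy in electronic energy between the minima at the two ends of the path at B3LYP/def2-SVP//B3LYP-D3(BJ)/def2-SVP in the gas phase that comes to -32.8 kcal/mol. I set the two side by side: at B3LYP-D3(BJ)/def2-SVP, in electronic energy, the D3(BJ) dispersion term moves the barrier, counted from the minimum at the reactant end of the path, by 0.3 kcal/mol, which counts as about the same.

Now the next level by name. A single point there yields a barrier of 24.4 kcal/mol in electronic energy above the minimum at the reactant end of the path at M06-2X/def2-TZVP//B3LYP-D3(BJ)/def2-SVP in the gas phase. In the calculation, going from B3LYP-D3(BJ)/def2-SVP to M06-2X/def2-TZVP//B3LYP-D3(BJ)/def2-SVP, in electronic energy in the gas phase, raises the barrier, counted from the minimum at the reactant end of the path, by 8.6 kcal/mol. For the whole step this level has a reaction energy in electronic energy between the minima at the two ends of the path at M06-2X/def2-TZVP//B3LYP-D3(BJ)/def2-SVP in the gas phase that comes to -19.8 kcal/mol.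

One level remains. The computed result is a barrier of 21.6 kcal/mol in electronic energy above the minimum at the reactant end of the path at ωB97M-V/def2-TZVP//B3LYP-D3(BJ)/def2-SVP in the gas phase. Beside it stands a reaction energy in electronic energy between the minima at the two ends of the path at ωB97M-V/def2-TZVP//B3LYP-D3(BJ)/def2-SVP in the gas phase that comes to -19.7 kcal/mol. Against the geometry's own level, going from B3LYP-D3(BJ)/def2-SVP to ωB97M-V/def2-TZVP//B3LYP-D3(BJ)/def2-SVP, in electronic energy in the gas phase, raises the barrier, counted from the minimum at the reactant end of the path, by 5.8 kcal/mol.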